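The 2-chlorophenyl member is drawn as `Clc1ccccc1[C:3]1=[CH:4][CH2:5]O[CH2:9]1>>Clc1ccccc1-[c:3]1[cH:4][cH:5]o[cH:9]1.[H][H]`, and the 4-fluorophenyl member as `Fc1ccc([C:3]2=[CH:4][CH2:5]O[CH2:9]2)cc1>>Fc1ccc(-[c:3]2[cH:4][cH:5]o[cH:9]2)cc1.[H][H]`. Each of the two reactions drawn here, read from left to right, is a loss of dihydrogen from a five-membered ring (a 1,4-elimination across the ring).

The ring and its reacting atoms stay the same in the 2-chlorophenyl member and the 4-fluorophenyl member. Each reactant is a dihydrofuran: the ring oxygen is bonded to the methylene carbons C5 and C9, C5 is bonded to C4, C9 is bonded to C3, and C4 and C3 share the one double bond of the ring. In each reaction H5-C5 breaks, C9-H9 breaks and H5-H9 forms. In the drawn structures C4-C3 drops to a single bond, C5-C4 rises to a double bond and C3-C9 rises to a double bond. The one group that is changed is the aryl group on C3, an atom that carries no reacting hydrogen and is bonded to C9, the carbon that gives up H9. In the 2-chlorophenyl member the chlorine stands on the phenyl carbon adjacent to the one bonded to C3; in the 4-fluorophenyl member the fluorine stands on the phenyl carbon opposite that one. Neither halogen sits on a labelled atom. Each reaction gives dihydrogen and a furan that bears its aryl group on C3.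

The barriers are given in electronic energy, all of them at B3LYP-D3(BJ)/def2-SVP; one set of geometries, from the gas phase, serves both media; both members' barriers are counted from the reactant at its lowest located minimum; at 1.0 kcal/mol or less a gap counts as too close to call. The barriers in the gas phase are 50.4 kcal/mol for the 2-chlorophenyl member and 51.5 kcal/mol for the 4-fluorophenyl member: the 2-chlorophenyl member has the lower barrier, by 1.1 kcal/mol. For the 2-chlorophenyl member the barrier in a conductor-like polarizable continuum model of toluene is 50.6 kcal/mol, for the 4-fluorophenyl member it is 51.6 kcal/mol, a gap of 1.0 kcal/mol: too close to call. With the change of medium the 2-chlorophenyl member's barrier moves by +0.2 kcal/mol and the 4-fluorophenyl member's by +0.1 kcal/mol: the gap (the 4-fluorophenyl member's barrier less the 2-chlorophenyl member's) goes from +1.1 kcal/mol to +1.0 kcal/mol and so moves by 0.1 kcal/mol. For the 245 pairs counted in this class, which 213 reactions make up, the median size of a barrier's move is 0.3 kcal/mol, that of a gap's move 0.1 kcal/mol; 0.1 kcal/mol or less is the move of eight gaps in ten; 72 of the pairs have a gap that is called in the gas phase: in the conductor-like model of toluene the order is kept in 64 of these, turned round in none and too close to call in 8; this pair is one of those counted. When a further pair of the class is taken up, the gap in the conductor-like model of toluene is estimated as the gap in the gas phase, plus or minus 0.1 kcal/mol in eight cases of ten; against a gap's 0.1 kcal/mol, a barrier's own median move is 0.3 kcal/mol: twice as much or more; these numbers leave aside how near the continuum model comes to the truth. This pair's own move of the gap, 0.1 kcal/mol, lies within the 0.1 kcal/mol that covers eight cases of ten; the 2-chlorophenyl member has the lower barrier in the gas phase; in the conductor-like model of toluene the two are too close to call.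

How often such an estimate holds was counted on some computed cases of the class; for further cases it may hold less often.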